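How does this molecule close up, and what margin do I keep on the barrier of a further step of its kind?

Start with the drawing: in `O[C:5]1=[CH:2][CH:7]=[N:9]C1>>O[C:5]12C[N:9]1[CH:7]=[CH:2]2`, a hydroxyl group sits on C5, one hydrogen sits on each of C2 and C7, N9 carries no hydrogen, and a methylene carbon stands next to both C5 and N9.

The steps of one class all share one pattern of changing bonds between the same elements; in this step a carbon-nitrogen bond forms, a carbon-carbon single bond becomes a double bond, a carbon-carbon double bond becomes a single bond and a carbon-nitrogen double bond becomes a single bond; the members are steps that start from one molecule, taken from a public data set and computed anew.

Of a structure only the changing bonds, and which of them have an atom in common, decide on membership; 9 non-hydrogen atoms is the largest member's size.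

The reactant is a five-membered ring of C5, C2, C7, N9 and that methylene carbon. Its two double bonds, C5-C2 and C7-N9, are joined by the single bond C7-C2, which makes C5 and N9 the two ends of a four-atom chain, and the methylene carbon links those ends. The new bond C5-N9 forms across the ring. C5-C2 drops to a single bond, C7-C2 rises to a double bond, and C7-N9 drops to a single bond. The product has two rings that share the new bond: a three-membered ring of C5, N9 and the methylene carbon, and a four-membered ring of C5, C2, C7 and N9. C5 now bears four single bonds, one of them to the hydroxyl oxygen, and N9 bears three single bonds, all to carbon.

Both barriers count from the minimum at the reactant end of the path, at B3LYP-D3(BJ)/def2-SVP in the gas phase, with geometries and harmonic frequencies of that level; in this class one molecule passes through the saddle point.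

To the electronic barrier is added the change in zero-point energy, the energy that a molecule's vibrations keep even at absolute zero.

For this step the calculation gives 70.7 kcal/mol in electronic energy and 68.8 kcal/mol with zero-point energy: its correction is -1.9 kcal/mol.

212 steps of the class are counted: their median correction is -1.3 kcal/mol, and four of five run from -2.0 kcal/mol to -0.8 kcal/mol; this step's correction lies inside that range.

A margin of 0.7 kcal/mol around the electronic barrier less 1.3 kcal/mol took in at least four in five of these steps: keep it for a further step.

Applied here the rule yields 69.4 kcal/mol, the calculation 68.8 kcal/mol; that leaves 0.6 kcal/mol, which is inside the margin.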